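Groups at the reacting atoms, read straight off the drawn reaction `FC(F)(F)[C:3]1=[C:2](C(F)(F)F)[C@@:7]2(c3ccco3)O[C@@H:5]1[CH:8]=[CH:1]2>>FC(F)(F)[c:3]1[c:2](C(F)(F)F)[c:7](-c2ccco2)o[cH:5]1.[CH:1]#[CH:8]`: C2 and C3 each carry a trifluoromethyl group, C7 carries a furyl group bound through the furan carbon next to its oxygen, and C5 carries a hydrogen. As drawn, from left to right, this step is a retro-Diels-Alder loss of an alkyne from a 7-oxanorbornadiene to a furan.

Now the skeleton, for my own later use. The reactant `FC(F)(F)[C:3]1=[C:2](C(F)(F)F)[C@:7]2(c3ccco3)[CH:1]=[CH:8][C@H:5]1O2` is a bicycle with C7 and C5 as its two bridgeheads. One oxygen atom bridges them, and two carbon bridges run between them as well. One carbon bridge is C2 and C3, joined by a double bond, with C2 attached to C7 and C3 attached to C5. The other carbon bridge is C1 and C8, also joined by a double bond, with C1 attached to C7 and C8 attached to C5. C1 and C8 each bear one hydrogen and no other group. Neighbours worth noting: the furyl group on C7 stands one atom away from the trifluoromethyl group on C2, and the hydrogen on C5 stands one atom away from the trifluoromethyl group on C3.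

The bond changes, one at a time. Two bonds break: C7-C1 and C5-C8. These are the two single bonds tying the bare carbon bridge to the bridgeheads. No bond forms between atoms that start apart. The rest is a change of order inside the skeleton: C7-C2 rises to a double bond, C3-C5 rises to a double bond, and C2-C3 drops to a single bond. In the departing fragment, C8-C1 rises to a triple bond.

What comes out is two molecules from one. One of them is `FC(F)(F)[c:3]1[cH:5]o[c:7](-c2ccco2)[c:2]1C(F)(F)F`. Its new furan ring holds the bridging oxygen, and the two carbon-oxygen bonds of the bridge stay in place. That ring is five-membered. Reading around it: oxygen, C7 with the furyl group, C2 and C3 with their trifluoromethyl groups on neighbouring ring positions, then C5 with its hydrogen. The furyl group stays on C7 throughout, so the product has two furan rings joined by a single bond. The other molecule is ethyne, `[CH:1]#[CH:8]`, made of C1 and C8 with their hydrogens.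

How far a bond has come means the share that it has made of its change in Wiberg bond order between the path's two ends; energies are electronic, at B3LYP-D3(BJ)/def2-SVP, in the gas phase, counted from the minimum at the reactant end of the path. The barrier comes to 33.7 kcal/mol, the reaction energy to +5.9 kcal/mol. At the saddle point C7-C1 measures 2.23 Å (bond order 0.34) and C5-C8 measures 2.02 Å (bond order 0.46). On the mean the two breaking bonds have come 59% of their way at the saddle point; the 90 steps of its class computed alike show a median of 60%, eight of ten between 59% and 62%: this step lies at the lower edge of that span, within a point of its end. Halved at the median of their reaction energies, +11.2 kcal/mol, these steps show a median of 60% at the saddle points of the less uphill half and of 61% in the other half: within a point of each other: in this class the two halves do not part; this step is of the less uphill half. Three classes, computed alike and ordered by their median reaction energies, each with that median and, behind it, the median of how far the bonds have come at its saddle points: 118 steps of the kind a 1,3-dipolar cycloaddition of a nitrile oxide to an alkyne: -76.2 kcal/mol, 18%; 2,117 steps of the kind a Claisen-type [3,3]-sigmatropic rearrangement of an allyl vinyl or allyl aryl ether, sulfide or amine: -16.3 kcal/mol, 44%; this step's own class, 90 steps: +11.2 kcal/mol, 60%. In this step's class the bonds have come within 2 points of the class's median in eight of ten or more of the steps: so much to allow for on a next step of the class.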